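`C[Se@@:1]([CH2:2][C:8](C(F)(F)C(F)(F)F)=[CH2:5])=[O:3]`

The bonds to be made and broken, C5-O3 and C2-Se1, are those of this reaction: `C[Se@@:1]([CH2:2][C:8](C(F)(F)C(F)(F)F)=[CH2:5])=[O:3]>>C[Se:1][O:3][CH2:5][C:8](C(F)(F)C(F)(F)F)=[CH2:2]`.

The step drawn here, read from left to right, is a [2,3]-sigmatropic rearrangement of an allylic sulfoxide or selenoxide (the Mislow-Evans type).

On the left stands an allylic selenoxide. Its selenium, Se1, carries a methyl group, the oxygen O3 through a double bond, and the methylene carbon C2, and the drawing marks Se1 as a stereocentre. C2 is joined to the alkene carbon C8, and C8 is joined by a double bond to the terminal methylene carbon C5. The remaining substituent on C8 is a pentafluoroethyl group: a difluoromethylene unit bonded to C8 and bearing a trifluoromethyl group. On the right stands an isomer, an allylic selenenate ester, in which O3 links Se1 to C5. C5-O3 is the new bond on this side, and C2-Se1 is gone. Se1-O3 drops to a single bond. C5-C8 drops to a single bond, and C8-C2 rises to a double bond, which makes C2 the terminal methylene carbon of the product. Se1 has two neighbours on this side and bears no stereo mark. At the transition state, the reacting atoms Se1, O3, C5, C8 and C2 form a ring of five atoms.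

Both levels are run on one set of geometries, from B3LYP-D3(BJ)/def2-SVP; by reaction energy is meant the difference between the reactant and the product, each at its lowest located minimum; the comparison is of electronic energies in the gas phase.

This step's reaction energy reads -18.5 kcal/mol at B3LYP-D3(BJ)/def2-SVP and -10.8 kcal/mol at B3LYP-D3(BJ)/def2-TZVP; that is a shift of +7.7 kcal/mol.

For this class (139 counted steps), the median shift is +11.6 kcal/mol and eight of ten fall between +6.5 kcal/mol and +13.0 kcal/mol; this step is among those counted and lies inside that span.

On a further step of the class, the class's rule gives its reaction energy at B3LYP-D3(BJ)/def2-TZVP as the one at B3LYP-D3(BJ)/def2-SVP plus 11.6 kcal/mol, allowing 5.1 kcal/mol, that span's farthest reach from its median; the margin is on the shift between the two levels alone, not on how accurate either level is.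

For this step the rule yields -18.5 kcal/mol plus 11.6 kcal/mol, that is -6.9 kcal/mol, where B3LYP-D3(BJ)/def2-TZVP gives -10.8 kcal/mol, 3.9 kcal/mol away, inside the margin.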